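The forecaster's first thought, on seeing `O=[CH:7][CH2:8][NH:9][NH:3][NH2:2]`, was that the chain would fold back on itself. We can draw that on the board from the structures alone. The terminal nitrogen N2 has to reach the aldehyde carbon C7, and the reacting atoms N2, N3, N9, C8 and C7 make up a ring of five atoms. In that ring N2-C7 forms, C8-C7 breaks and N3-N2 breaks. The formyl carbon passes from C8 to N2, which leaves `NC=O` on one side and the three-atom fragment `[H]/[N:3]=[NH+:9]/[CH2-:8]` on the other, drawn with a positive formal charge on N9 and a negative one on C8.

From there the forecaster reasoned toward the barrier. It thought that N2 would be a poor nucleophile toward a carbonyl carbon that has no acid to help it. It reasoned that the carbanion leaving C7 would get support only from the developing pi bond between the two nitrogens. The forecaster assumed that charge-separated products in the gas phase would lie above the reactant, and it concluded that the transition state should be late and look like those products. The bond between the nitrogens was thought to be weak, so the forecaster expected it to be stretched beyond a normal single bond. The forming bond to carbon should, in the forecaster's view, already stand near a stretched single bond, since C7 would otherwise keep its grip on C8.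

Now we turn to the optimised saddle point and go round the ring bond by bond. For the new bond the geometry has N2-C7 measuring 1.58 Å at the transition state, against N2-C7 measuring 1.35 Å at the product end of the path. The blind forecast of 1.62 Å for N2-C7 at the transition state was 0.04 Å too long, which counts as a hit. Next to it on the board is the bond between the nitrogens, which starts with N3-N2 measuring 1.41 Å at the reactant end of the path and reaches N3-N2 measuring 1.99 Å at the transition state. On that distance, the forecast of 1.90 Å for N3-N2 was 0.09 Å too short, which counts as a hit. The third bond of the ring has C8-C7 measuring 1.53 Å at the reactant end of the path and C8-C7 measuring 1.67 Å at the transition state.

Lengths tell us where the atoms are; for how far each bond has changed we need bond orders, and here by bond order is meant the Wiberg bond order in the IAO basis, by charge the IAO charge, at B3LYP-D3(BJ)/def2-SVP. N2-C7 has made 60% of its change in bond order at the transition state, and N3-N2 has made 56% of its change in bond order. For the carbon-carbon bond, C8-C7 has made 19% of its change in bond order. On average the three forming and breaking bonds stand at 45% of their change in bond order. As to where on the path this saddle point stands, the blind forecast that the transition state would be late does not hold: this is a central transition state.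

What remains is the height of the climb. A word on conventions before we write it down: barriers are counted from the minimum at the reactant end of the path; unless something else is named they are given in electronic energy, in the gas phase, at ωB97M-V/def2-TZVP//B3LYP-D3(BJ)/def2-SVP. The calculation gives a barrier in electronic energy above the minimum at the reactant end of the path at ωB97M-V/def2-TZVP//B3LYP-D3(BJ)/def2-SVP in the gas phase that comes to 44.3 kcal/mol. The blind forecast of 48.0 kcal/mol for the barrier in electronic energy above the minimum at the reactant end of the path at ωB97M-V/def2-TZVP//B3LYP-D3(BJ)/def2-SVP in the gas phase was 3.7 kcal/mol too high.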